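`O=[c:6]1[o:9][c:2](-c2ccccc2F)[n:1][s:8]1>>O=[C:6]=[O:9].Fc1ccccc1[C:2]#[N+:1][S-:8]`

`O=[c:6]1[o:9][c:2](-c2ccc(Cl)cc2)[n:1][s:8]1>>O=[C:6]=[O:9].Clc1ccc([C:2]#[N+:1][S-:8])cc1`

The two reactions drawn here belong to one class: read from left to right, each is a loss of carbon dioxide from a 1,3,4-oxathiazol-2-one to a nitrile sulfide.

The 2-fluorophenyl member and the 4-chlorophenyl member share one reacting core. Each reactant is a five-membered ring of one sulfur, one nitrogen, one oxygen and two carbon atoms, carrying an exocyclic oxygen on one carbon and a substituted phenyl ring on the other. The ring runs C2, N1, S8, C6, O9 and back to C2; C6 bears the exocyclic oxygen, and C2 bears the phenyl ring. Two ring bonds break, C2-O9 and S8-C6, and the ring opens into two fragments. No new bond forms between atoms that were apart. C6-O9 rises to a double bond, and C2-N1 is drawn as a triple bond in the product. One product is carbon dioxide, built from C6, O9 and the exocyclic oxygen. The other is the nitrile sulfide, in which C2 still bears the phenyl ring, N1 carries a formal positive charge and S8 a formal negative charge. The one change lies in the phenyl ring on C2, an atom whose bond to O9 breaks. In the 2-fluorophenyl member a fluorine sits on the ring carbon next to the one bonded to C2. In the 4-chlorophenyl member a chlorine sits on the ring carbon opposite the one bonded to C2. Neither halogen stands on a reacting atom.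

The barriers are given at B3LYP-D3(BJ)/def2-SVP, in the gas phase, all of them; no lower barrier is named where the two lie within 1.0 kcal/mol; either member's barrier starts from the reactant at its lowest located minimum; the geometries come from B3LYP-D3(BJ)/def2-SVP for both kinds of energy, the harmonic frequencies from the same level; for the free energies every molecule counts as an ideal gas at 1 atm and 298.15 K. In electronic energy one finds a barrier of 32.2 kcal/mol for the 2-fluorophenyl member and of 34.2 kcal/mol for the 4-chlorophenyl member: the 2-fluorophenyl member has the lower barrier, by 2.0 kcal/mol. In free energy the calculation gives 28.7 kcal/mol for the 2-fluorophenyl member and 30.9 kcal/mol for the 4-chlorophenyl member; between the two lies a gap of 2.2 kcal/mol, the 2-fluorophenyl member being the lower. Between electronic energy and free energy the two barriers move by -3.5 kcal/mol (the 2-fluorophenyl member) and -3.3 kcal/mol (the 4-chlorophenyl member); the gap, the 4-chlorophenyl member's barrier less the 2-fluorophenyl member's, goes from +2.0 kcal/mol to +2.2 kcal/mol: a move of 0.2 kcal/mol. Among 189 counted pairs that 157 reactions of the class form, a barrier's move has a median size of 3.3 kcal/mol, a gap's move one of 0.2 kcal/mol, and eight of ten gaps move by no more than 0.5 kcal/mol; of the 73 pairs whose gap is called in electronic energy, the order in free energy is the same in 64, the reverse in none and too close to call in 9; this pair is one of those counted. Where a further pair of the class comes in, take the gap in electronic energy as the estimate of the gap in free energy, usually to within 0.5 kcal/mol; the barriers themselves move at least twice as far: 3.3 kcal/mol in the median against 0.2 kcal/mol; how true the harmonic treatment is lies outside these numbers. This pair's gap moves by 0.2 kcal/mol, within the allowance of 0.5 kcal/mol; the 2-fluorophenyl member has the lower barrier in electronic energy and in free energy alike: the order holds.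

How often such an estimate holds was counted on some computed cases of the class; for further cases it may hold less often.

The electronic barriers are better taken from ωB97M-V/def2-TZVP, which on the same geometries gives 39.8 kcal/mol for the 2-fluorophenyl member and 42.0 kcal/mol for the 4-chlorophenyl member.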